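The reactant `O=[C:4]1[CH2:6][CH2:8][N:2]1c1cccc(C(F)(F)F)c1` contains a four-membered lactam ring made up of a nitrogen, a carbonyl group and two methylene groups. The ring nitrogen N2 carries an aryl ring with a trifluoromethyl group in the meta position. Next to N2 stands the carbonyl carbon C4, and the methylene carbons C6 and C8 complete the link between C4 and N2. The step as drawn is `O=[C:4]1[CH2:6][CH2:8][N:2]1c1cccc(C(F)(F)F)c1>>O=[C:4]=[N:2]c1cccc(C(F)(F)F)c1.[CH2:6]=[CH2:8]`. As drawn, from left to right, this step is a [2+2] cycloreversion of a beta-lactam to an alkene and an isocyanate. C6-C4 and C8-N2 break, while C6-C8 rises to a double bond and N2-C4 gains double-bond character.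

The forecaster reasoned that two sigma bonds are lost and two pi bonds gained. The lost sigma bonds should be the stronger, and opening the small ring should repay much of the difference. The forecaster concluded that the reaction should be uphill. A path moving both bonds alike was thought to be disfavoured by orbital symmetry. The forecaster pictured an asynchronous transition state with C8-N2 lengthening ahead of C6-C4. It reasoned that the trifluoromethyl group should stabilise negative charge on N2 and lower the barrier a little.

What follows is electronic energy at ωB97M-V/def2-TZVP on geometries from B3LYP-D3(BJ)/def2-SVP in the gas phase wherever nothing else is named, with each barrier counted from the reactant at its lowest located minimum. The calculation finds a 60.4 kcal/mol barrier in electronic energy above the reactant at its lowest located minimum at ωB97M-V/def2-TZVP//B3LYP-D3(BJ)/def2-SVP in the gas phase. The blind forecast of 58.0 kcal/mol for the barrier in electronic energy above the reactant at its lowest located minimum at ωB97M-V/def2-TZVP//B3LYP-D3(BJ)/def2-SVP in the gas phase was 2.4 kcal/mol too low.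

The same saddle point can be quoted in other kinds of energy. Zero-point energy enters first, with a 56.9 kcal/mol barrier in electronic energy with zero-point energy above the reactant at its lowest located minimum at ωB97M-V/def2-TZVP//B3LYP-D3(BJ)/def2-SVP in the gas phase. The enthalpy of activation is the enthalpy difference between the saddle point and the reactant, with zero-point and thermal contributions included. Its value here is a 57.5 kcal/mol barrier in enthalpy above the reactant at its lowest located minimum at ωB97M-V/def2-TZVP//B3LYP-D3(BJ)/def2-SVP in the gas phase. The harmonic treatment of the vibrations then brings a 55.6 kcal/mol barrier in free energy (harmonic, 1 atm) above the reactant at its lowest located minimum at ωB97M-V/def2-TZVP//B3LYP-D3(BJ)/def2-SVP in the gas phase. With the low modes handled after Grimme, the figure is a 56.2 kcal/mol barrier in free energy (low modes after Grimme, 1 atm) above the reactant at its lowest located minimum at ωB97M-V/def2-TZVP//B3LYP-D3(BJ)/def2-SVP in the gas phase. The standard state is the last setting on the list, and it appears in a 56.2 kcal/mol barrier in free energy (low modes after Grimme, 1 M) above the reactant at its lowest located minimum at ωB97M-V/def2-TZVP//B3LYP-D3(BJ)/def2-SVP in the gas phase.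

One more question concerns the starting point of the count. Here the climb comes out as a 60.4 kcal/mol barrier in electronic energy above the minimum at the reactant end of the path at ωB97M-V/def2-TZVP//B3LYP-D3(BJ)/def2-SVP in the gas phase.

What remains is where the step leads. The geometry method alone assigns the path a reaction energy in electronic energy between the minima at the two ends of the path at B3LYP-D3(BJ)/def2-SVP in the gas phase that comes to 17.6 kcal/mol. The same two ends appear with a reaction energy in electronic energy between the minima at the two ends of the path at ωB97M-V/def2-TZVP//B3LYP-D3(BJ)/def2-SVP in the gas phase that comes to 18.3 kcal/mol. The products and reactant as parted species have a reaction energy in electronic energy between the separate, relaxed molecules of the two sides at ωB97M-V/def2-TZVP//B3LYP-D3(BJ)/def2-SVP in the gas phase that comes to 21.3 kcal/mol. The blind forecast of 6.0 kcal/mol for the reaction energy in electronic energy between the separate, relaxed molecules of the two sides at ωB97M-V/def2-TZVP//B3LYP-D3(BJ)/def2-SVP in the gas phase was 15.3 kcal/mol too low.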